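At the reactant end of the path, before any bond has started to change, stands `C1=C(c2ncco2)CC1`. The whole reaction, with labels on the reacting atoms, is `c1coc([C:7]2=[CH:3][CH2:5][CH2:8]2)n1>>c1coc([C:7]([CH:3]=[CH2:5])=[CH2:8])n1`. The step drawn here, read from left to right, is an electrocyclic ring opening of a cyclobutene.

What does the reactant consist of? It holds a ring of four carbon atoms with one double bond in that ring. Attached to this ring by a single bond is an oxazole, a five-membered ring of three carbons, one oxygen and one nitrogen.

How are the labelled atoms joined? Round the carbocycle they run C7, C3, C5, C8 and back to C7. The double bond lies between C7 and C3. The links C3-C5, C8-C5 and C8-C7 are single bonds.

What does each reacting atom carry? C7 carries the oxazole and no hydrogen. C3 carries one hydrogen, and C5 and C8 carry two hydrogens each, with no other group on any of the three. The oxazole carbon bonded to C7 stands between the oxygen and the nitrogen of its ring, and the other two oxazole carbons carry one hydrogen each. The neighbours of the substituted atom C7 are therefore C3 and C8. C5 is bonded to neither C7 nor the oxazole.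

Which bonds change? One bond breaks: C8-C5, the single bond between the two methylene carbons. No bond forms between atoms that were unconnected in the reactant. C8-C7 rises to a double bond. C3-C5 rises to a double bond. C7-C3 drops to a single bond.

Where does the hydrogen stand at the other end? No hydrogen moves in the reaction as drawn. C3 has its one hydrogen on both sides of the arrow, and C5 and C8 have their two.

What stands at the product end? The product is `[CH2:5]=[CH:3][C:7](=[CH2:8])c1ncco1`. Its four reacting carbons form an open chain running C8, C7, C3, C5. A double bond lies at each end of this chain, and the single bond C7-C3 joins the two. C8 and C5 are terminal methylene carbons. The oxazole stays on C7, an inner atom of the chain, and its ring appears unchanged on both sides of the arrow.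

A bond's progress is the share made of its change in Wiberg bond order from end to end of the path; the energies, electronic, in the gas phase, at B3LYP-D3(BJ)/def2-SVP, count from the minimum at the reactant end of the path. This step's barrier is 35.1 kcal/mol and its reaction energy -7.4 kcal/mol. The saddle point in numbers: C8-C5 2.15 Å (bond order 0.62).

41%: so far the breaking bond has come at the saddle point; over 210 steps of the class, computed alike, the median is 45%, and the middle eight tenths run from 41% to 49%: this step lies at the lower edge of that span, within a point of its end. These steps split at their median reaction energy, -9.5 kcal/mol: the more downhill half has its saddle points at a median of 46%, the other half at 43%: 3 points apart, the more downhill half the further along, but step by step no tie bears it out (a correlation of +0.08 between reaction energy and progress): in this class the two halves do not part clearly; this step is of the less downhill half. Its class beside two others computed alike, in the order of their median reaction energies; each gives that median and the median of how far the bonds have come at the saddle points: a 1,3-dipolar cycloaddition of an azomethine imine to an alkyne, 57 steps: -58.7 kcal/mol, 24%; a [2+2] cycloaddition of two ketenes to a cyclobutane-1,3-dione, 68 steps: -27.8 kcal/mol, 39%; this step's class, 210 steps: -9.5 kcal/mol, 45%. A next step of this step's class has 4 points to allow for around the class's median: eight of ten or more of its steps keep within that.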